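The reactant `C[CH:2](C[CH:7]=[O:1])[C:5](=O)[NH2:8]` is a single chain that carries an aldehyde at one end and a primary amide at the other. C2 bears a methyl group, the amide carbon C5 and a methylene group, and that methylene group leads on to the aldehyde carbon C7. The products are `C[CH:2]1C[CH:7]1[OH:1]` and `O=[C:5]=[NH:8]`. Comparing the drawings gives the bookkeeping. C2-C5 breaks, so the amide carbon leaves the chain. C2-C7 forms, and C2, the methylene carbon and C7 then make up a three-membered ring in the product. N8-H8 breaks and O1-H8 forms, so one hydrogen of the amide nitrogen ends on the former aldehyde oxygen. C7-O1 drops to a single bond, and C5-N8 rises to a double bond in the departing fragment. Two bonds form and two break within one molecule, and the reacting atoms O1, C7, C2, C5, N8 and H8 close a ring of six atoms at the transition state.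

How are these changes spread over the path? On the meaning of the terms, the bond orders are of Wiberg's kind, in the IAO basis, at B3LYP-D3(BJ)/def2-SVP. In the optimised saddle point C2-C7, O1-H8 and N8-H8 are about equally far along at the transition state, and on the path as a whole the saddle point is central.

How high is the climb for exchanging an amide and an aldehyde for a small ring and a cumulated fragment? For what follows, the level is ωB97M-V/def2-TZVP//B3LYP-D3(BJ)/def2-SVP in the gas phase and the energies are given in electronic energy, unless something else is named; a barrier is counted from the minimum at the reactant end of the path. The calculation finds a barrier of 69.1 kcal/mol in electronic energy above the minimum at the reactant end of the path at ωB97M-V/def2-TZVP//B3LYP-D3(BJ)/def2-SVP in the gas phase. The balance between the two ends is a reaction energy of 31.0 kcal/mol in electronic energy between the minima at the two ends of the path at ωB97M-V/def2-TZVP//B3LYP-D3(BJ)/def2-SVP in the gas phase.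

What could have been said about this barrier from related reactions alone? The members of the class share this much: C2-C7 and O1-H8 form, C2-C5 and N8-H8 break, and C5-N8 and C7-O1 change their bond order, from one reactant molecule, in the RGD1 data set, computed anew at B3LYP-D3(BJ)/def2-SVP. Nothing else is shared by rule. The numbers of the class are counted over 47 of the reactions of this class from the RGD1 data set that we have computed anew, each with a path of our own that joins its two ends. The anchor taken from this set is a median barrier of the class of 69.4 kcal/mol in electronic energy above the minimum at the reactant end of the path. For the present case, the class card's estimate of 69.5 kcal/mol for the barrier in electronic energy above the minimum at the reactant end of the path at ωB97M-V/def2-TZVP//B3LYP-D3(BJ)/def2-SVP in the gas phase, made without this reaction, came out 0.4 kcal/mol too high. How reliable is such a procedure across the set? Its record is a mean absolute error of 12.1 kcal/mol for the card's own estimate of the barrier in electronic energy (the median of the other members), each member left out in turn.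

The same approach can be tried on the geometry. For the carbon-carbon bonds the set has a median C2-C7 length of 1.97 Å at the transition states of the class and a median C2-C5 length of 2.38 Å, with a 90th-percentile C2-C5 length of 2.52 Å. For the two bonds to the migrating hydrogen it has a median N8-H8 length of 1.08 Å and a 10th-percentile O1-H8 length of 1.07 Å. Where does the present saddle point lie? The optimised structure has C2-C7 at 1.86 Å and O1-H8 at 1.16 Å and C2-C5 at 2.16 Å and N8-H8 at 1.31 Å at the transition state. For the ring-closing bond, the class card's estimate of 1.99 Å for C2-C7 at the transition state, made without this reaction, came out 0.13 Å too long. For the bond to the departing carbon, the class card's estimate of 2.39 Å for C2-C5 at the transition state, made without this reaction, came out 0.23 Å too long. On the oxygen side of the hydrogen transfer, the class card's estimate of 1.57 Å for O1-H8 at the transition state, made without this reaction, came out 0.41 Å too long. On the nitrogen side, the class card's estimate of 1.08 Å for N8-H8 at the transition state, made without this reaction, came out 0.23 Å too short.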